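`COc1ccc([CH:4]=[N+:3]=[N-:8])cc1.C[C:7]#[CH:6]>>COc1ccc([C@H:4]2[N:3]=[N:8][C:7](C)=[CH:6]2)cc1`

`COc1ccc([CH:4]=[N+:3]=[N-:8])cc1.Cl[C:7]#[CH:6]>>COc1ccc([C@@H:4]2[N:3]=[N:8][C:7](Cl)=[CH:6]2)cc1`

Each of the two reactions drawn here, read from left to right, is a 1,3-dipolar cycloaddition of a diazo compound to an alkyne.

One group is swapped between these two drawings: the methyl member has a methyl group on C7, and the chloro member has a chlorine atom on C7. The diazo compound is the same in both, a para-methoxyphenyl diazomethane: C4 carries one hydrogen and the aromatic ring, and it is bonded to N3, which is bonded to the end nitrogen N8. The partner is a terminal alkyne, propyne in the methyl member and chloroethyne in the chloro member, and C6 is the alkyne carbon with the hydrogen. In both reactions two new bonds form, C4-C6 and N8-C7, and the drawing shows no bond breaking outright. C4-N3 drops to a single bond and C6-C7 drops to a double bond. The swapped group sits directly on a reacting atom: C7 is the carbon that takes on the new bond to N8. Each product is a ring of five atoms, C4, N3, N8, C7 and C6, with a double bond between N3 and N8 and another between C7 and C6. C4 ends up as a saturated ring carbon holding its hydrogen and the aromatic ring.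

Every barrier below is an electronic energy at B3LYP-D3(BJ)/def2-SVP; a barrier means, for both members, the height above the separated molecules; at 1.0 kcal/mol or less a gap counts as too close to call; no structure is optimised anew in the solvent model: the geometries are the gas-phase ones. For the methyl member the barrier in the gas phase is 13.5 kcal/mol, for the chloro member it is 12.3 kcal/mol; the gap is 1.2 kcal/mol, and the lower barrier is the chloro member's. In a conductor-like polarizable continuum model of acetonitrile the calculation gives 15.3 kcal/mol for the methyl member and 12.8 kcal/mol for the chloro member: the two lie 2.5 kcal/mol apart, and the chloro member has the lower barrier. From the gas phase to the conductor-like model of acetonitrile the methyl member's barrier moves by +1.8 kcal/mol and the chloro member's by +0.5 kcal/mol; with its sign, as the chloro member's barrier less the methyl member's, the gap reads -1.2 kcal/mol and then -2.5 kcal/mol: a move of 1.3 kcal/mol. Taking the counted pairs of the class together, 326 pairs of 312 reactions, 1.5 kcal/mol is the median size of a barrier's move and 0.6 kcal/mol that of a gap's; eight of ten gaps move by 1.4 kcal/mol or less; among the 225 pairs with a called gap in the gas phase the order is the same in the conductor-like model of acetonitrile for 203, the other way round for 1 and too close to call for 21; the count holds this pair too. For a further pair of this class, the gap in the conductor-like model of acetonitrile is estimated as the gap in the gas phase, plus or minus 1.4 kcal/mol in eight cases of ten; against a gap's 0.6 kcal/mol, a barrier's own median move is 1.5 kcal/mol: twice as much or more; none of these numbers says how accurate the continuum model is. For this pair the gap's move is 1.3 kcal/mol: within the 1.4 kcal/mol of eight in ten; the chloro member has the lower barrier in the gas phase and in the conductor-like model of acetonitrile alike: the order holds.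

How often such an estimate holds was counted on some computed cases of the class; for further cases it may hold less often.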